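In `C[C:1](=[O:6])[C@@H]1[CH2:4]N1C` a three-membered ring holds a nitrogen with a methyl group and two carbons. One ring carbon carries the acetyl group, whose carbonyl carbon is C1 and whose oxygen is O6. The other ring carbon is C4, and it bears the hydrogen H4. The labelled reaction is `CN1[C@H]([C:1](C)=[O:6])[CH2:4]1>>C[N+]1=[CH:4][C@H]1[C-:1](C)[OH:6]`.

Which bonds must change? C4-H4 breaks and O6-H4 forms, so the hydrogen passes from the ring carbon to the carbonyl oxygen. C1-O6 drops to a single bond. In the product `C[C-:1]([OH:6])[C@@H]1[CH:4]=[N+]1C` the nitrogen is drawn with a positive charge and a double bond to C4, while C1 is drawn with a negative charge and bears a hydroxyl group and a methyl group. C4, the ring carbon next to it, C1, O6 and H4 make up a ring of five atoms at the transition state.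

What would one expect from these structures alone? The forecaster reasoned that the hydrogen would have to travel along a bent line inside the small ring of reacting atoms, and that this should cost energy. It reasoned that the product, with its separated charges and a double bond inside the three-membered ring, should lie high above the reactant. The forecaster concluded that the transition state should therefore come late. It expected the bond from C4 to the hydrogen to give way before the bond to oxygen takes hold. It expected one saddle point with no resting place on the way. The forecaster judged that the barrier would be that of a very difficult unimolecular hydrogen shift.

Two conventions are needed for the walk along the path. For the energies, unless something else is named, an energy here is an electronic energy at B3LYP-D3(BJ)/def2-SVP in the gas phase, and a barrier is counted from the minimum at the reactant end of the path. For the bonds, by bond order is meant the Wiberg bond order in the IAO basis.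

Where do the hydrogen and its two partners stand near the start of the stretch? The calculation gives this answer for the molecule: 3% into the stretch of the path in which the bonds change, the electronic energy at B3LYP-D3(BJ)/def2-SVP in the gas phase stands at 64.1 kcal/mol above the minimum at the reactant end of the path; O6-H4 is 1.96 Å long (bond order 0.03), C4-H4 is 1.12 Å long (0.87).

The next thing to look at is the top of the path. How high is it? The calculation gives a barrier of 100.3 kcal/mol in electronic energy above the minimum at the reactant end of the path at B3LYP-D3(BJ)/def2-SVP in the gas phase. A second level on the same geometry gives a barrier of 101.3 kcal/mol in electronic energy above the minimum at the reactant end of the path at ωB97M-V/def2-TZVP//B3LYP-D3(BJ)/def2-SVP in the gas phase. On the height, the blind forecast of 62.0 kcal/mol for the barrier in electronic energy above the minimum at the reactant end of the path at B3LYP-D3(BJ)/def2-SVP in the gas phase came out 38.3 kcal/mol too low.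

Where does this top lie among the bond changes? According to the calculation, the transition state comes at 39% of the stretch of the path in which the bonds change. On the position, the blind forecast that the transition state would be late does not hold: judged by how far the bond changes have come, the transition state is central.

Do the two bonds to H4 change one by one? In the calculation C4-H4 is half changed at 37% of the stretch of the path in which the bonds change, and O6-H4 is half changed at 39% of that stretch. On the sequence, the blind forecast that C4-H4 would change before O6-H4 along the path does not hold: along the path C4-H4 and O6-H4 change together.

Beyond the top, the hydrogen is to be sought at the oxygen end, and the distance to C4 is the thing to watch. The calculation finds that 76% into the stretch of the path in which the bonds change, the electronic energy at B3LYP-D3(BJ)/def2-SVP in the gas phase stands at 87.4 kcal/mol above the minimum at the reactant end of the path; O6-H4 is 0.98 Å long (bond order 0.76), C4-H4 is 2.04 Å long (0.08).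

One question is left, the number of stages of the path. On that, the blind forecast that the path would run in one stage holds: the path has a single stage.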